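The groups on and next to the reacting atoms can be read from the reaction as drawn, `C[C:9](=[O:7])[C:8](C1CCC1)=[C:6]=[O:5].FC(F)(F)[CH:4]=[O:2]>>C[C:9]1=[C:8](C2CCC2)[C:6](=[O:5])[O:2][C@@H:4](C(F)(F)F)[O:7]1`. C8, the substituted carbon of the ketene unit, bears a cyclobutyl group and an acetyl group. The carbonyl carbon of that acetyl group is C9, its oxygen is O7, and C9 also carries a methyl group. C6, the ketene carbon joined to C8, holds O5 and carries no other substituent. In the aldehyde, C4 carries one hydrogen and a trifluoromethyl group and is double-bonded to O2. The three fluorine atoms stand on the carbon next to C4.

As drawn, from left to right, this step is a [4+2] cycloaddition of an alpha-oxoketene with a carbonyl compound to a 1,3-dioxin-4-one.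

The ketene molecule supplies the chain of four atoms O7, C9, C8 and C6, and the aldehyde supplies the pair C4 and O2. Two bonds form. O7-C4 is a new bond from the acetyl oxygen to the aldehyde carbon, and C6-O2 is a new bond from the ketene carbon to the aldehyde oxygen. No bond breaks as drawn; every other drawn change is one of bond order. O7-C9 drops to a single bond, C8-C6 drops to a single bond and C4-O2 drops to a single bond, while C9-C8 rises to a double bond. C6-O5 is drawn as a double bond on both sides of the reaction. The product contains a six-membered ring with two oxygen atoms in it. Read around that ring, the atoms run O2, C4, O7, C9, C8, C6, and back to O2. In the product, C9 still bears the methyl group and C8 still bears the cyclobutyl group. C6 is now a carbonyl carbon, holding O5 and joined to O2. C4 holds O2, O7, its hydrogen and the trifluoromethyl group, and it is drawn as a stereocentre with one configuration. The four-membered cyclobutyl ring and the trifluoromethyl group stand unchanged on the two sides of the reaction.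

At B3LYP-D3(BJ)/def2-SVP in the gas phase: electronic energies, counted from the complex of the two partners; a bond's progress is the share made of its change in Wiberg bond order between the path's two ends. 9.5 kcal/mol up to the saddle point, -27.1 kcal/mol from end to end of the path. At the saddle point O7-C4 measures 1.98 Å (bond order 0.29) and C6-O2 measures 2.12 Å (bond order 0.19). On the mean the two forming bonds have come 23% of their way at the saddle point; the 91 steps of its class computed alike show a median of 24%, eight of ten between 21% and 31%: this step lies inside that span. Cut in two at their median reaction energy, -23.1 kcal/mol, these steps part so: the more downhill half has its saddle points at a median of 23%, the other half at 27%: in this class the bonds have come less far at the saddle points of the more downhill steps; this step is of the more downhill half. Three classes, computed alike and ordered by their median reaction energies, each with that median and, behind it, the median of how far the bonds have come at its saddle points: a hydride shift from boron to carbon in the Lewis adduct of a borane and a carbonyl compound, 85 steps: -37.5 kcal/mol, 10%; this step's class, 91 steps: -23.1 kcal/mol, 24%; an uncatalysed transfer of two hydrogens from an alcohol to an imine, 38 steps: +2.2 kcal/mol, 52%. Eight of ten or more of the steps of this step's class keep within 7 points of its median; allow for as much on a next step of the class; less far the more downhill that next step is.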